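`COC(=O)c1ccc([C@@H:8]([F:7])[CH2:9][SiH3:6])cc1>>COC(=O)c1ccc([CH:8]=[CH2:9])cc1.[F:7][SiH3:6]`

`c1ccc([C@H:8]([F:7])[CH2:9][SiH3:6])nc1>>[F:7][SiH3:6].c1ccc([CH:8]=[CH2:9])nc1`

As drawn, from left to right, either reaction is a four-centre beta-elimination of a 2-substituted ethylsilane.

Both reactions share one reacting core: a two-carbon chain in which C8 bears F7 and one hydrogen, and C9, a methylene carbon, bears a silyl group whose silicon, Si6, carries three hydrogens. Si6 and F7 therefore stand on adjacent carbons. Among these four atoms, Si6-F7 forms, Si6-C9 and C8-F7 break, and C9-C8 rises to a double bond. The one group that is changed is the ring substituent on C8, so the varied group sits directly on an atom that loses a bond. In the 4-(methoxycarbonyl)phenyl member, C8 carries a benzene ring with a methyl ester group on the ring carbon opposite the one attached to C8. In the 2-pyridyl member, C8 carries a pyridine ring, joined through the ring carbon next to the ring nitrogen. No ring bond stands among the bonds that form or break. Each reaction gives fluorosilane, which holds Si6 and F7. The other product keeps its ring, with the ester group or the ring nitrogen in place, on C8, now an alkene carbon, with C9 as the terminal methylene end.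

One set of geometries, from B3LYP-D3(BJ)/def2-SVP, serves both kinds of energy, and the harmonic frequencies come from there too; both members' barriers are counted from the reactant at its lowest located minimum; the barriers are given at B3LYP-D3(BJ)/def2-SVP, in the gas phase, all of them; at 1.0 kcal/mol or less a gap counts as too close to call; a zero-point-corrected energy holds the electronic energy and the zero-point energy of the harmonic vibrations. For the 4-(methoxycarbonyl)phenyl member the barrier in electronic energy is 32.2 kcal/mol, for the 2-pyridyl member it is 34.8 kcal/mol; the gap is 2.6 kcal/mol, and the lower barrier is the 4-(methoxycarbonyl)phenyl member's. The 4-(methoxycarbonyl)phenyl member's barrier stands at 30.8 kcal/mol and the 2-pyridyl member's at 33.0 kcal/mol in the zero-point-corrected energy: the 4-(methoxycarbonyl)phenyl member has the lower barrier, by 2.2 kcal/mol. From electronic energy to the zero-point-corrected energy the 4-(methoxycarbonyl)phenyl member's barrier moves by -1.4 kcal/mol and the 2-pyridyl member's by -1.8 kcal/mol; the 2-pyridyl member's barrier less the 4-(methoxycarbonyl)phenyl member's makes a gap of +2.6 kcal/mol before the change and of +2.2 kcal/mol after, a move of 0.4 kcal/mol. With 174 pairs of 131 reactions of this class counted, a barrier's move has a median size of 1.5 kcal/mol, a gap's move one of 0.2 kcal/mol, and eight of ten gaps move by no more than 0.3 kcal/mol; 141 of the pairs have a gap that is called in electronic energy: in the zero-point-corrected energy the order is kept in 135 of these, turned round in none and too close to call in 6; the count takes in this pair too. With a further pair of the class in view, the gap in electronic energy stands for the gap in the zero-point-corrected energy, give or take 0.3 kcal/mol in eight cases of ten; a barrier by itself moves by 1.5 kcal/mol in the median, at least twice as far as a gap (0.2 kcal/mol); how true the harmonic treatment is lies outside these numbers. Here the gap moves by 0.4 kcal/mol, which is beyond the allowance of 0.3 kcal/mol; and the order stands: the lower barrier is the 4-(methoxycarbonyl)phenyl member's in electronic energy and in the zero-point-corrected energy.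

How often such an estimate holds was counted on some computed cases of the class; for further cases it may hold less often.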